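`Fc1ccc([C:9]#[N+:1][O-:5])cc1.C[C:4](Br)=[CH2:3]`

Before any number is trusted, it is worth asking what exactly changes. The bonds change within a ring of five reacting atoms at the saddle point: C9, N1, O5, C3 and C4. Three of them come from `Fc1ccc([C:9]#[N+:1][O-:5])cc1`, where C9 bears the fluorophenyl group and is triply bonded to N1, and N1 carries O5 with its negative formal charge. The other two come from `C[C:4](Br)=[CH2:3]`, where C4 bears a methyl group and a bromine atom and C3 is a plain methylene end. In the product `C[C@:4]1(Br)[C:9](c2ccc(F)cc2)=[N:1][O:5][CH2:3]1` two new bonds are drawn: C9-C4 forms and O5-C3 forms. C9-N1 drops to a double bond, and C4-C3 drops to a single bond. The carbon that holds bromine and methyl is thus joined to the carbon that holds the aryl group, and the oxygen is joined to the methylene end.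

What has to be known next? How high is the barrier of this step, and how much of that figure belongs to the level that produced it? How does the figure read when the dispersion term is left out, and how when the basis set is changed? A convention has to be fixed before an answer means anything: the level is B3LYP-D3(BJ)/def2-SVP in the gas phase and the energies are given in electronic energy, unless something else is named; a barrier is counted from the separated molecules. All structures were optimised there, and the other levels are single points on those structures.

For the climb at the geometry's own level the calculation finds a 12.4 kcal/mol barrier in electronic energy above the separated molecules at B3LYP-D3(BJ)/def2-SVP in the gas phase. With the same structures, the second level yields a 22.0 kcal/mol barrier in electronic energy above the separated molecules at B3LYP/def2-SVP//B3LYP-D3(BJ)/def2-SVP in the gas phase. The third level comes out with a 15.2 kcal/mol barrier in electronic energy above the separated molecules at B3LYP-D3(BJ)/def2-TZVP//B3LYP-D3(BJ)/def2-SVP in the gas phase.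

What does the step release at each of these levels? The computed result at the geometry's own level is a reaction energy in electronic energy between the separate, relaxed molecules of the two sides at B3LYP-D3(BJ)/def2-SVP in the gas phase that comes to -42.0 kcal/mol. The second level has a reaction energy in electronic energy between the separate, relaxed molecules of the two sides at B3LYP/def2-SVP//B3LYP-D3(BJ)/def2-SVP in the gas phase that comes to -33.0 kcal/mol. The third level leaves a reaction energy in electronic energy between the separate, relaxed molecules of the two sides at B3LYP-D3(BJ)/def2-TZVP//B3LYP-D3(BJ)/def2-SVP in the gas phase that comes to -37.2 kcal/mol.

What remains is the size of each difference for the barrier. As for the dispersion term, at B3LYP-D3(BJ)/def2-SVP, in electronic energy, the D3(BJ) dispersion term lowers the barrier, counted from the separated molecules, by 9.7 kcal/mol. As for the basis set, in electronic energy in the gas phase, the change from B3LYP-D3(BJ)/def2-SVP to B3LYP-D3(BJ)/def2-TZVP//B3LYP-D3(BJ)/def2-SVP raises the barrier, counted from the separated molecules, by 2.8 kcal/mol. Outside that comparison, ωB97M-V/def2-TZVP, which benchmarks usually find more accurate, gives this step a reaction energy of -47.4 kcal/mol on the same geometries. ωB97M-V/def2-TZVP also gives this step a barrier of 16.4 kcal/mol, though it may overshoot there.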